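In `CC(=O)c1cc[c:8](=[O:5])[nH:7]n1.[OH2:3]>>CC(=O)c1cc[c:8]([OH:5])[n:7]n1.[OH2:3]` two bonds to hydrogen form, H7-O3 and O5-H3, and two break, H7-N7 and O3-H3. O3 belongs to the water molecule: it takes up H7 and gives away H3. In the same step C8-O5 drops to a single bond.

The step drawn here, read from left to right, is a tautomerisation by a 1,3-proton shift over one relay molecule.

One saddle point stands between the two ends of this step, and its barrier can be quoted as several numbers, all of them correct. How high is it? Which kind of energy is meant, and from which starting point is the height counted?

The height needs a convention before it can be stated. The level is ωB97M-V/def2-TZVP//B3LYP-D3(BJ)/ma-def2-SVP (with p functions on hydrogen) in a conductor-like polarizable continuum model of water and the energies are given in electronic energy, unless something else is named; a barrier is counted from the separated molecules; the geometries were optimised in that medium too. On that footing the calculation finds a barrier above the separated molecules, in electronic energy at ωB97M-V/def2-TZVP//B3LYP-D3(BJ)/ma-def2-SVP (with p functions on hydrogen) in a conductor-like polarizable continuum model of water that comes to 13.5 kcal/mol.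

What happens once the vibrations of each structure enter the count? The first correction is the zero-point energy, and with it the step has a barrier above the separated molecules, in electronic energy with zero-point energy at ωB97M-V/def2-TZVP//B3LYP-D3(BJ)/ma-def2-SVP (with p functions on hydrogen) in a conductor-like polarizable continuum model of water that comes to 11.7 kcal/mol.

The next kind of energy is enthalpy. The enthalpy of activation is the heat taken up at constant pressure in passing from the starting molecules to the transition state. For this saddle point the count comes out as a barrier above the separated molecules, in enthalpy at ωB97M-V/def2-TZVP//B3LYP-D3(BJ)/ma-def2-SVP (with p functions on hydrogen) in a conductor-like polarizable continuum model of water that comes to 10.3 kcal/mol.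

And in free energy? The step then shows a barrier above the separated molecules, in free energy (harmonic, 1 atm) at ωB97M-V/def2-TZVP//B3LYP-D3(BJ)/ma-def2-SVP (with p functions on hydrogen) in a conductor-like polarizable continuum model of water that comes to 21.5 kcal/mol.

How do the low vibrational modes figure in this? Treated after Grimme, they give a barrier above the separated molecules, in free energy (low modes after Grimme, 1 atm) at ωB97M-V/def2-TZVP//B3LYP-D3(BJ)/ma-def2-SVP (with p functions on hydrogen) in a conductor-like polarizable continuum model of water that comes to 21.7 kcal/mol.

What of the standard state? The other choice brings a barrier above the separated molecules, in free energy (harmonic, 1 M) at ωB97M-V/def2-TZVP//B3LYP-D3(BJ)/ma-def2-SVP (with p functions on hydrogen) in a conductor-like polarizable continuum model of water that comes to 19.6 kcal/mol. With the Grimme treatment of the low modes, the same choice brings a barrier above the separated molecules, in free energy (low modes after Grimme, 1 M) at ωB97M-V/def2-TZVP//B3LYP-D3(BJ)/ma-def2-SVP (with p functions on hydrogen) in a conductor-like polarizable continuum model of water that comes to 19.8 kcal/mol.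

Must the count begin from the separated molecules? The two partners can meet before any bond changes. From that encounter the calculation places a barrier above the complex of the two partners, in electronic energy at ωB97M-V/def2-TZVP//B3LYP-D3(BJ)/ma-def2-SVP (with p functions on hydrogen) in a conductor-like polarizable continuum model of water that comes to 18.6 kcal/mol. The free-energy count from the same complex yields a barrier above the complex of the two partners, in free energy (harmonic, 1 M) at ωB97M-V/def2-TZVP//B3LYP-D3(BJ)/ma-def2-SVP (with p functions on hydrogen) in a conductor-like polarizable continuum model of water that comes to 16.5 kcal/mol.

How far apart do the two zeros lie? That gap has a number of its own. Counted from the complex of the two partners the barrier in electronic energy at B3LYP-D3(BJ)/ma-def2-SVP (with p functions on hydrogen) in a conductor-like polarizable continuum model of water is 5.2 kcal/mol higher than counted from the separated molecules. One caution: in a basis of this size each partner borrows the other's basis functions once the two are close, which lowers the complex and the transition state by a few kcal/mol against the separated molecules (basis-set superposition).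

Where does the step lead? The path shows a reaction energy of 8.3 kcal/mol between the minima at the two ends of the path, in electronic energy at B3LYP-D3(BJ)/ma-def2-SVP (with p functions on hydrogen) in a conductor-like polarizable continuum model of water. The path also shows a reaction energy of 6.2 kcal/mol between the minima at the two ends of the path, in electronic energy at ωB97M-V/def2-TZVP//B3LYP-D3(BJ)/ma-def2-SVP (with p functions on hydrogen) in a conductor-like polarizable continuum model of water.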